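Which bonds have to be made, and which broken, in `[CH:1]#[N+:7][O-:2].COC(=O)[C:5]1=[CH:3]CCCC1=O>>COC(=O)[C@@:5]12C(=O)CCC[C@@H:3]1[O:2][N:7]=[CH:1]2`? As drawn, from left to right, this step is a 1,3-dipolar cycloaddition of a nitrile oxide to an alkene. The new bonds are C1-C5 and O2-C3, and no bond is broken outright. On the left stands the nitrile oxide `[CH:1]#[N+:7][O-:2]`, a chain of C1, N7 and O2: C1 carries one hydrogen and a triple bond to N7, N7 bears the formal positive charge, and O2 bears the formal negative charge. The alkene `COC(=O)[C:5]1=[CH:3]CCCC1=O` is a six-membered carbon ring with a ketone and the ring double bond C5-C3. C5 carries the methyl ester group and is bonded to the ketone carbon; C3 carries one hydrogen and is bonded to a ring methylene carbon. On the right stands the single bicyclic molecule `COC(=O)[C@:5]12[CH:1]=[N:7][O:2][C@H:3]1CCCC2=O`, with no formal charges. C5-C3 drops to a single bond and forms the shared edge of the six-membered ring and a new five-membered ring of C1, N7, O2, C3 and C5. C1-N7 is a double bond in this ring. C5 now bears the ester group, the ketone carbon, C3 and C1, while C3 bears O2. The product is drawn as one stereoisomer, with a defined configuration at C5 and at C3. The two levels differ in how the energy is computed, not in the structures: the geometries are those of B3LYP-D3(BJ)/def2-SVP; each reaction energy is taken between the separate, relaxed molecules of the two sides; the energies are electronic, in the gas phase. At B3LYP-D3(BJ)/def2-SVP this step's reaction energy is -39.8 kcal/mol; at B3LYP-D3(BJ)/def2-TZVP it is -35.5 kcal/mol: a shift of +4.3 kcal/mol. Over 1,539 counted steps of this class, the shift has a median of +4.4 kcal/mol, eight of ten from +3.3 kcal/mol to +5.6 kcal/mol; this step is among those counted and lies inside that span. As to a further step of the class, the estimate of the reaction energy at B3LYP-D3(BJ)/def2-TZVP is the value at B3LYP-D3(BJ)/def2-SVP plus 4.4 kcal/mol, with a margin of 1.2 kcal/mol, that span's farthest reach from its median; what the margin covers is the shift's spread among the counted steps, not the error of either level. For this step the rule yields -39.8 kcal/mol plus 4.4 kcal/mol, that is -35.4 kcal/mol, where B3LYP-D3(BJ)/def2-TZVP gives -35.5 kcal/mol, 0.1 kcal/mol away, inside the margin. B3LYP-D3(BJ)/def2-TZVP puts this step's reaction energy too high: on the same geometries ωB97M-V/def2-TZVP gives -46.6 kcal/mol.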